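A sceptic trusts the drawing and little else, so the drawing is where this starts. The step as drawn is `CO[C:7](=O)[C@@:4]1(C)[CH:6]=[CH:5][C:9](C2CC2)=[CH:2]1>>CO[C:7](=O)[C@@H:6]1[C:4](C)=[CH:2][C:9](C2CC2)=[CH:5]1`. Count the ring on the left: C4, C6, C5, C9 and C2, five atoms. C4 is the ring carbon with no double bond. It carries a methyl group and, through the carbonyl carbon C7, the ester group, whose other oxygen bears a second methyl group. On one side of C4 stands C6, which bears a hydrogen and a double bond to C5. On the other side stands C2, which bears a hydrogen and a double bond to C9. C9 carries the cyclopropyl group. On the right the ring is again five-membered, the ester group sits on C6, which now also bears a hydrogen, and the methyl group remains on C4.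

As drawn, from left to right, this step is a [1,5]-sigmatropic shift of an acyl group around a cyclopentadiene ring.

Read off the two sides, C7-C6 forms and C7-C4 breaks. The ring bonds change as well. C4-C2 rises to a double bond, and C5-C9 rises to a double bond. C6-C5 drops to a single bond, and C9-C2 drops to a single bond.

Any number needs its terms stated. Read every energy as electronic energy at B3LYP-D3(BJ)/def2-SVP in the gas phase unless the sentence names something else, and every barrier as measured from the minimum at the reactant end of the path. The bond orders are of Wiberg's kind, in the IAO basis.

Take C7 at the start of the stretch: how far does it stand from C6, and how strongly is it bonded to C4?
1% into the stretch of the path in which the bonds change, the electronic energy at B3LYP-D3(BJ)/def2-SVP in the gas phase stands at 7.1 kcal/mol above the minimum at the reactant end of the path; C7-C6 is 2.26 Å long (bond order 0.06), C7-C4 is 1.56 Å long (0.87).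

Where does the transition state lie for C7, the atom that moves from C4 to C6?
The transition state lies at 52% of the stretch of the path in which the bonds change. The atom to check there is C7, with its bonds to C6 and C4. 52% into the stretch of the path in which the bonds change, the electronic energy at B3LYP-D3(BJ)/def2-SVP in the gas phase stands at 28.4 kcal/mol above the minimum at the reactant end of the path; C7-C6 is 1.89 Å long (bond order 0.43), C7-C4 is 1.90 Å long (0.43). The point at 52% of that stretch is not the path's end: its energy stands 31.4 kcal/mol above the minimum at the product end of the path. The calculation finds a reaction energy of -3.0 kcal/mol between the minima at the two ends of the path, in electronic energy at B3LYP-D3(BJ)/def2-SVP in the gas phase.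

Is this transition state early, central or late?
At the transition state the two forming and breaking bonds stand, on average, at 50% of their change in bond order; under 40% counts as early and over 60% as late, so it is central; the per cent of the stretch measures something else, the place on the way. Along the path the bonds change in one stage.

How high is the barrier, at the path's own level and at a second one? The calculation gives a 28.4 kcal/mol barrier above the minimum at the reactant end of the path, in electronic energy at B3LYP-D3(BJ)/def2-SVP in the gas phase. Right beside it stands a 31.2 kcal/mol barrier above the minimum at the reactant end of the path, in electronic energy at ωB97M-V/def2-TZVP//B3LYP-D3(BJ)/def2-SVP in the gas phase.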